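Question: for the ring-forming addition of `C=C/C=C/C(F)(F)F` to `C=C[N+](=O)[O-]`, how does the computed barrier differ among the levels of theory applied to the same optimised structures?

Answer. Begin with the groups as drawn. In the diene `FC(F)(F)/[CH:1]=[CH:2]/[CH:8]=[CH2:6]` the trifluoromethyl group sits on C1, one end of the four-carbon chain C1, C2, C8, C6, and the other end, C6, is an unsubstituted methylene carbon. In the alkene `O=[N+]([O-])[CH:3]=[CH2:9]` the nitro group sits on C3, and C9 is a methylene carbon. The product `O=[N+]([O-])[C@H:3]1[CH2:6][CH:8]=[CH:2][C@@H:1](C(F)(F)F)[CH2:9]1` shows which ends meet: C6-C3 forms and C1-C9 forms, so the nitro-bearing carbon joins the free end of the diene, and the carbon with the trifluoromethyl group joins the methylene end of the alkene. Within the chain, C6-C8 drops to a single bond, C2-C1 drops to a single bond, and C8-C2 rises to a double bond. In the alkene, C3-C9 drops to a single bond. The product is a six-membered carbocycle with one double bond and two stereocentres, at C1 and C3.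

At the saddle point the reacting atoms form a ring of six, and its shape is endo. The saddle point and the minima on both sides were optimised at B3LYP-D3(BJ)/def2-SVP; each of the remaining levels is a single point on those structures.

Two things are open. What does each change of level do to the barrier? How high is the barrier at each level?

A convention for the energies is needed now: what follows is electronic energy at B3LYP-D3(BJ)/def2-SVP in the gas phase wherever nothing else is named, with each barrier counted from the separated molecules.

The shifts come before the barriers, one level after another. For the step to the Minnesota level, going from B3LYP-D3(BJ)/def2-SVP to M06-2X/6-31G(d)//B3LYP-D3(BJ)/def2-SVP, in electronic energy in the gas phase, raises the barrier, counted from the separated molecules, by 1.7 kcal/mol. For the range-separated level with the small basis set, going from B3LYP-D3(BJ)/def2-SVP to ωB97X-D/def2-SVP//B3LYP-D3(BJ)/def2-SVP, in electronic energy in the gas phase, raises the barrier, counted from the separated molecules, by 4.0 kcal/mol. For the triple-zeta level, going from B3LYP-D3(BJ)/def2-SVP to ωB97M-V/def2-TZVP//B3LYP-D3(BJ)/def2-SVP, in electronic energy in the gas phase, raises the barrier, counted from the separated molecules, by 7.5 kcal/mol.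

Now the barriers themselves, in the same sequence. The geometry's own level yields an 8.2 kcal/mol barrier in electronic energy above the separated molecules at B3LYP-D3(BJ)/def2-SVP in the gas phase. The single point that comes next in the sequence has a 9.9 kcal/mol barrier in electronic energy above the separated molecules at M06-2X/6-31G(d)//B3LYP-D3(BJ)/def2-SVP in the gas phase. Then comes a 12.2 kcal/mol barrier in electronic energy above the separated molecules at ωB97X-D/def2-SVP//B3LYP-D3(BJ)/def2-SVP in the gas phase. The remaining single point has a 15.7 kcal/mol barrier in electronic energy above the separated molecules at ωB97M-V/def2-TZVP//B3LYP-D3(BJ)/def2-SVP in the gas phase.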